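The bonds to be made and broken carry atom labels in this drawing: `C[B:5](C)[C@@H:4]1[CH:9]=[CH:3][CH:7]=[C:2]1c1ccc(C#N)cc1>>C[B:5](C)[C@:2]1(c2ccc(C#N)cc2)[CH:4]=[CH:9][CH:3]=[CH:7]1`. As drawn, from left to right, this step is a [1,5]-sigmatropic shift of a boryl group around a cyclopentadiene ring. The bond to make is B5-C2 and the bond to break is B5-C4. On both sides of the arrow, boron carries two methyl groups and one ring carbon, which gives it three bonds in the reactant and three in the product.

The starting molecule has a ring of five carbons, running C4, C9, C3, C7, C2 and back to C4. C4 is the saturated ring carbon: it carries one hydrogen and the dimethylboryl group. C9 and C3 are joined by a double bond, and so are C7 and C2. C9, C3 and C7 each carry one hydrogen. C2 holds no hydrogen. It carries a phenyl ring with a cyano group in the para position. C4 and C2 are directly bonded neighbours in the five-carbon ring, and the boron passes from the one to the other.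

Four ring bonds change their order in the same step. C4-C9 rises to a double bond, and C7-C3 rises to a double bond. C2-C7 drops to a single bond, and C3-C9 drops to a single bond. No hydrogen changes its carbon, and neither the phenyl ring nor the cyano group holds a bond that changes.

In the product, C2 is the saturated ring carbon, carrying the dimethylboryl group and the para-cyanophenyl group, while C4 carries a hydrogen alone and has become a double-bonded ring carbon.

Both barriers count from the reactant at its lowest located minimum, at B3LYP-D3(BJ)/def2-SVP, with geometries and harmonic frequencies of that level, as an ideal gas at 298.15 K and 1 atm; in this class one molecule passes through the saddle point. A Gibbs free energy of activation adds to the electronic barrier the changes in zero-point energy, thermal enthalpy and, times minus the temperature, entropy. 9.8 kcal/mol in electronic energy, 11.1 kcal/mol in free energy: a correction of +1.3 kcal/mol. By itself the entropy term is +2.0 kcal/mol: on one molecule's way to the saddle point, translation and nearly all rotation stay as they were. In the 46 reactions counted for this class the median correction is +0.8 kcal/mol, four in five from +0.3 kcal/mol to +1.2 kcal/mol; here it lies over that range. Among these reactions a correction of +0.8 kcal/mol brought the electronic barrier to the one in free energy, within a margin of 0.5 kcal/mol, in at least four cases in five. Here: 9.8 kcal/mol plus 0.8 kcal/mol makes 10.6 kcal/mol, against 11.1 kcal/mol computed: 0.5 kcal/mol apart, inside the margin; the margin is the longer of that range's two sides from the median, so a reaction beyond the end nearer the median can still lie inside it.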